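In `F[Si:4](F)(F)[CH2:1]/[CH:5]=[CH:3]/c1ccc(Br)cc1>>F[Si:4](F)(F)[C@H:3](c1ccc(Br)cc1)[CH:5]=[CH2:1]`, Si4-C3 forms and Si4-C1 breaks, and the silicon atom Si4 passes from one end of a three-carbon chain to the other. The starting molecule is an allylsilane. Its silicon atom carries three fluorines, and its fourth bond goes to the methylene carbon C1. C1 is joined by a single bond to C5, which bears one hydrogen. C5 is joined by a double bond to C3, which bears one hydrogen and a phenyl ring with a bromine at the para position. Across this double bond, the ring and C1 are drawn trans. Si4 has no bond to the middle carbon C5 in either structure. As silicon shifts along the chain, C5-C3 drops to a single bond and C1-C5 rises to a double bond. The reactant has no stereocentre. In the product, C3 is a stereocentre carrying four different groups: hydrogen, the bromophenyl ring, the trifluorosilyl group and a new vinyl group, whose terminal methylene end is C1. The numbers of 34 reactions of our own computing, each, as drawn, a 1,3-silyl shift of an allylsilane, stand together on a card (a summary in numbers, counted over reactions of one class) of this reaction's class; they all start from an allylsilane with an (E) group at position 3 and three fluorines on silicon. Measured from the minimum at the reactant end of the path, every barrier here is an electronic energy at ωB97M-V/def2-TZVP//B3LYP-D3(BJ)/def2-SVP in the gas phase. The card's barriers have a median of 47.0 kcal/mol; eight of ten lie between 44.6 kcal/mol and 50.2 kcal/mol. Tried on its own members, each left out in turn, the median of the others misses the calculated barrier by 1.5 kcal/mol on the mean; 71% of these estimates lie within two kcal/mol. Estimated from the other members alone, this reaction's barrier is 47.0 kcal/mol. This reaction's own calculation finds a barrier of 47.1 kcal/mol. Among the card's barriers this one lies inside the span that holds eight of ten. The estimate is 0.1 kcal/mol too low; this miss is smaller than the card's mean error, 1.5 kcal/mol. At the saddle point, eight of ten of the card's reactions show Si4-C3 at 2.14 Å to 2.20 Å; estimate 2.18 Å, calculation 2.18 Å; eight of ten of the card's reactions show Si4-C1 at 2.15 Å to 2.23 Å; estimate 2.21 Å, calculation 2.22 Å.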